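The reactant `[cH:4]1[cH:8][cH:9][n:7][n:3][cH:6]1` is a six-membered ring of four carbon atoms and two neighbouring nitrogen atoms, N7 and N3. Each carbon carries one hydrogen. C9 is bonded to N7 and to C8, C6 is bonded to N3 and to C4, and C4 and C8 are bonded to each other. In the product `[N:7]#[N+:3][CH-:6][CH:4]1[CH:9]=[CH:8]1` the atoms C4, C8 and C9 make up a three-membered ring with a double bond between C8 and C9. C6 hangs on C4 outside that ring and carries the two nitrogen atoms as an open chain, drawn with a negative formal charge on C6, a positive one on N3 and a triple bond to the terminal N7. With labels the step is `[n:7]1[n:3][cH:6][cH:4][cH:8][cH:9]1>>[N:7]#[N+:3][CH-:6][CH:4]1[CH:9]=[CH:8]1`. C9-C4 forms and C9-N7 breaks. No atom leaves the molecule. At the transition state the reacting atoms form a ring of five atoms.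

What would one expect from these drawings alone? The forecaster reasoned that the product should lie high above the reactant, since it gives up the cyclic delocalization of the ring and takes on a three-membered ring and a separation of charge. The forecaster concluded that the transition state would therefore be late. On the sequence, the forecaster argued that the cleavage of C9-N7 would come first, and that C9 could swing over to C4 only once it was freed. The forecaster pictured a single ascent and descent through one saddle point, so the path was expected to run in one stage. From the same losses the forecaster guessed a height for the barrier.

Two conventions are needed to follow the path. For the bonds, bond orders are Wiberg bond orders in the IAO basis. For the energies, the level is B3LYP-D3(BJ)/def2-SVP in the gas phase and the energies are given in electronic energy, unless something else is named; a barrier is counted from the minimum at the reactant end of the path.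

The place to look at is the top of the path, where the distance from C9 to each of its two partners can be read side by side. The calculation gives that 72% into the stretch of the path in which the bonds change, the electronic energy at B3LYP-D3(BJ)/def2-SVP in the gas phase stands at 99.6 kcal/mol above the minimum at the reactant end of the path; C9-C4 is 1.58 Å long (bond order 0.85), C9-N7 is 1.88 Å long (0.50). On the position of the saddle point, the blind forecast that the transition state would be late holds: judged by how far the bond changes have come, the transition state is late. On the sequence of the two bonds, the forecast that C9-N7 would change before C9-C4 along the path does not hold: along the path C9-C4 changes before C9-N7.

Beyond the top the question is how the same two contacts of C9 stand near the product end of the stretch, and where the energy stands there. The calculation gives that 97% into the stretch of the path in which the bonds change, the electronic energy at B3LYP-D3(BJ)/def2-SVP in the gas phase stands at 93.2 kcal/mol above the minimum at the reactant end of the path; C9-C4 is 1.53 Å long (bond order 0.94), C9-N7 is 2.26 Å long (0.17). On the course of the path as a whole, the blind forecast that the path would run in one stage holds: the path has a single stage.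

What remains is the height of the climb. The calculation gives a barrier of 99.6 kcal/mol in electronic energy above the minimum at the reactant end of the path at B3LYP-D3(BJ)/def2-SVP in the gas phase. A single-point energy on the same geometries gives a barrier of 101.2 kcal/mol in electronic energy above the minimum at the reactant end of the path at ωB97M-V/def2-TZVP//B3LYP-D3(BJ)/def2-SVP in the gas phase. On the height, the blind forecast of 75.0 kcal/mol for the barrier in electronic energy above the minimum at the reactant end of the path at B3LYP-D3(BJ)/def2-SVP in the gas phase came out 24.6 kcal/mol too low.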